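Notes to self on `C[SiH:3](C)[O:1]/[CH:2]=[CH:9]\[CH:4]=[N:6]\c1ccc(Cl)cc1>>C[SiH:3](C)[N:6](c1ccc(Cl)cc1)/[CH:4]=[CH:9]\[CH:2]=[O:1]`: the bond to make is N6-Si3, the bond to break is O1-Si3. The step drawn here, read from left to right, is a 1,5-shift of a silyl group from oxygen to nitrogen.

The reactant is one open chain. Si3 carries two methyl groups and one hydrogen, and its fourth bond goes to O1. O1 is single-bonded to C2, which carries one hydrogen and is double-bonded to C9. O1 and C4 are drawn cis across that double bond. C9 carries one hydrogen and is single-bonded to C4. C4 also carries one hydrogen and is double-bonded to N6, so this end of the chain is an imine. N6 bears the para-chlorophenyl group, drawn trans to C9 across the double bond between C4 and N6. Walking from O1 to N6 along the chain gives O1, C2, C9, C4 and N6: five atoms, with Si3 on O1 in the reactant and on N6 in the product.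

The chain's bonds change as well, as drawn: C2-O1 rises to a double bond, C9-C2 drops to a single bond, C4-C9 rises to a double bond, and N6-C4 drops to a single bond. What is new in the product: O1 is now a carbonyl oxygen with no silicon on it, C2 is an aldehyde carbon, and N6 is an enamine nitrogen bearing Si3, the aryl group and C4. N6 and C2 are drawn cis across the new double bond between C4 and C9.

Geometries from B3LYP-D3(BJ)/def2-SVP; on them electronic energies in the gas phase, barriers from the reactant at its lowest located minimum. From M06-2X/def2-TZVP to ωB97M-V/def2-TZVP this step's barrier goes from 8.6 kcal/mol to 6.7 kcal/mol: by -1.9 kcal/mol. Among the 64 steps of its class computed alike the median move is -1.2 kcal/mol; between -1.8 kcal/mol and -0.7 kcal/mol lie eight of ten: this step lies under the lower end of that span. The barrier at M06-2X/def2-TZVP with the class's median added came within 0.6 kcal/mol of the barrier at ωB97M-V/def2-TZVP in eight of ten or more of these steps: allow for as much on a next step of the class. Two distances for this step: 1.9 kcal/mol between its barriers at M06-2X/def2-TZVP and at ωB97M-V/def2-TZVP as they stand, 0.7 kcal/mol once the median is added (7.4 kcal/mol): the latter is outside the allowance. This step belongs to the 64 steps counted.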